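Start with what sits at the reacting atoms, and read it straight from the drawing: `CC[CH:5](CC)[S:9][S@:3](C)=[O:2]>>CC[C:5](CC)=[S:9].C[S:3][OH:2]`. The step drawn here, read from left to right, is a syn elimination of a thiosulfinate over five centres, giving a thiocarbonyl compound and a sulfenic acid.

What do you find on C5? Two ethyl groups, H5 and S9. And on S3? A methyl group, S9 and a doubly bonded O2. The left side is one molecule, the thiosulfinate `CC[CH:5](CC)[S:9][S@:3](C)=[O:2]`. How many molecules stand on the right? Two. One is the thiocarbonyl compound `CC[C:5](=[S:9])CC`, with two ethyl groups on C5 and a double bond from C5 to S9. The other is the sulfenic acid `C[S:3][OH:2]`, with a methyl group and O2 on S3, and the former H5 on O2. Which bond is new? H5-O2 forms. Which bonds are gone? H5-C5 breaks, and S9-S3 breaks. C5-S9 rises to a double bond, and S3-O2 drops to a single bond.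

By reaction energy is meant the difference between the separate, relaxed molecules of the two sides; both levels are run on one set of geometries, from B3LYP-D3(BJ)/def2-SVP; the energies are electronic, in the gas phase. At B3LYP/def2-SVP this step's reaction energy is 4.9 kcal/mol; at B3LYP-D3(BJ)/def2-SVP it is 13.0 kcal/mol; that is a shift of +8.1 kcal/mol. Over 83 counted steps of this class, the shift has its median at +7.3 kcal/mol; +6.1 kcal/mol to +8.6 kcal/mol holds eight of ten; this step is among those counted and lies inside that span. As to a further step of the class, the reaction energy at B3LYP-D3(BJ)/def2-SVP is estimated as the one at B3LYP/def2-SVP plus 7.3 kcal/mol, usually to within 1.3 kcal/mol, as far as that span reaches from the median; it is the shift's spread that the margin measures: how near either level comes to the true value is another matter. This step by the rule: 4.9 kcal/mol plus 7.3 kcal/mol comes to 12.2 kcal/mol; the calculation at B3LYP-D3(BJ)/def2-SVP has 13.0 kcal/mol; 0.8 kcal/mol apart, inside the margin.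

How often such an estimate holds was counted on some computed cases of the class; for further cases it may hold less often.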